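Start from the two molecules as drawn. In `O[C:2](O)=[N+:7]=[CH-:4]` the carbon C2 carries two hydroxyl groups and is doubly bonded to N7, which bears a formal positive charge. On its other side N7 is doubly bonded to C4, a carbon with one hydrogen and a formal negative charge. The second molecule is dihydrogen, `[H][H]`, made of Ha and Hb alone.

What has to change on the way to `O[CH:2](O)[N:7]=[CH2:4]`? In the product C4 holds Ha and C2 holds Hb. Two bonds form, C4-Ha and C2-Hb, and one breaks, Ha-Hb. The link C2-N7 drops to a single bond, while N7 and C4 stay doubly bonded as drawn, and both formal charges are gone. The two ends of the three-atom chain C2, N7, C4 each take one hydrogen atom from the same molecule.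

How is the height of this step counted? A convention is needed before any value is named: unless something else is named, an energy here is an electronic energy at B3LYP-D3(BJ)/def2-SVP in the gas phase, and a barrier is counted from the separated molecules. The saddle point and the minima on both sides were optimised at B3LYP-D3(BJ)/def2-SVP; each further level is a single point on those structures.

How high is the barrier at the geometry's own level? For this addition the calculation finds a barrier in electronic energy above the separated molecules at B3LYP-D3(BJ)/def2-SVP in the gas phase that comes to 6.5 kcal/mol.

What do the further levels give for the same step? Without the added correction term, the result is a barrier in electronic energy above the separated molecules at B3LYP/def2-SVP//B3LYP-D3(BJ)/def2-SVP in the gas phase that comes to 8.9 kcal/mol. Next in line stands a barrier in electronic energy above the separated molecules at M06-2X/def2-TZVP//B3LYP-D3(BJ)/def2-SVP in the gas phase that comes to 11.9 kcal/mol. The remaining level yields a barrier in electronic energy above the separated molecules at ωB97M-V/def2-TZVP//B3LYP-D3(BJ)/def2-SVP in the gas phase that comes to 9.7 kcal/mol.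

How does each of these stand against the geometry's own level? Taken in the same order, set against B3LYP-D3(BJ)/def2-SVP, B3LYP/def2-SVP//B3LYP-D3(BJ)/def2-SVP raises the barrier, counted from the separated molecules, by 2.4 kcal/mol, both in electronic energy in the gas phase. For the next level, set against B3LYP-D3(BJ)/def2-SVP, M06-2X/def2-TZVP//B3LYP-D3(BJ)/def2-SVP raises the barrier, counted from the separated molecules, by 5.4 kcal/mol, both in electronic energy in the gas phase. Finally, set against B3LYP-D3(BJ)/def2-SVP, ωB97M-V/def2-TZVP//B3LYP-D3(BJ)/def2-SVP raises the barrier, counted from the separated molecules, by 3.1 kcal/mol, both in electronic energy in the gas phase.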